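`Cl[C:5]#[N+:1][O-:2].C=CC(=O)[CH:8]=[CH2:9]>>C=CC(=O)[C@H:8]1[C:5](Cl)=[N:1][O:2][CH2:9]1`

`[CH:5]#[N+:1][O-:2].C=CC(=O)[CH:8]=[CH2:9]>>C=CC(=O)[C@@H:8]1[CH:5]=[N:1][O:2][CH2:9]1`

As drawn, from left to right, either reaction is a 1,3-dipolar cycloaddition of a nitrile oxide to an alkene.

Both the chloro member and the hydrogen member use the same alkene partner, divinyl ketone, a carbonyl carbon carrying two vinyl groups. One of these vinyl groups reacts: C8 is its carbon bonded to the carbonyl carbon and C9 is its terminal methylene end, while the remaining vinyl group and the carbonyl group keep their bonds as drawn. The partner in each member is a nitrile oxide, a chain of C5, N1 and O2 with a formal positive charge on N1 and a formal negative charge on O2. Two bonds form in each reaction, C5-C8 and O2-C9, and no atom leaves. C8-C9 drops to a single bond, and C5-N1, drawn triple in the nitrile oxide, is drawn double in the product. The one changed group sits on C5: a chlorine atom in the chloro member, a hydrogen atom in the hydrogen member. C5 is a reacting atom, one end of the new C5-C8 bond, and the group stays on it. Each product is a five-membered ring of C5, N1, O2, C9 and C8, and C8 carries the carbonyl group with its remaining vinyl group.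

For either member a barrier is the height above the separated molecules; a gap is called only where it is larger than 1.0 kcal/mol; one set of geometries, from B3LYP-D3(BJ)/def2-SVP, serves both levels; all barriers here are electronic energies in the gas phase. For the chloro member the barrier at M06-2X/def2-TZVP is 10.4 kcal/mol, for the hydrogen member it is 14.7 kcal/mol: the chloro member has the lower one, by 4.3 kcal/mol. The chloro member's barrier stands at 7.2 kcal/mol and the hydrogen member's at 12.4 kcal/mol at ωB97M-V/def2-TZVP: the chloro member has the lower one, by 5.2 kcal/mol. The barriers move by -3.2 kcal/mol for the chloro member and by -2.3 kcal/mol for the hydrogen member between M06-2X/def2-TZVP and ωB97M-V/def2-TZVP; the gap between the two, counted as the hydrogen member's barrier less the chloro member's, changes from +4.3 kcal/mol to +5.2 kcal/mol, by 0.9 kcal/mol. Over 865 counted pairs, made of 961 reactions of this class, barriers move by 3.1 kcal/mol in the median, gaps by 0.2 kcal/mol, each taken without its sign; in eight of ten pairs the gap moves by 0.6 kcal/mol at most; where the gap is called at M06-2X/def2-TZVP, in 479 pairs, the order holds at ωB97M-V/def2-TZVP in 462, turns in none and is too close to call in 17; the count holds this pair too. If a further pair of this class is in question, the estimate of the gap at ωB97M-V/def2-TZVP is the gap at M06-2X/def2-TZVP, to within 0.6 kcal/mol in eight cases of ten; the barriers themselves move at least twice as far: 3.1 kcal/mol in the median against 0.2 kcal/mol; these numbers leave aside how near either level comes to the truth. Worked on this pair: a move of 0.9 kcal/mol, beyond the 0.6 kcal/mol that eight of ten keep; the chloro member has the lower barrier at M06-2X/def2-TZVP and at ωB97M-V/def2-TZVP alike: the order holds.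

How often such an estimate holds was counted on some computed cases of the class; for further cases it may hold less often.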